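What could a forecaster know before any calculation ran? It could see the two structures and which bonds change, while every energy, length and charge stayed hidden. The step as drawn is `C[C:6](C)=[C:7]=O.C[C:8]#[C:9]C#N>>C[C:6]1(C)[C:7](=O)[C:9](C#N)=[C:8]1C`. The step drawn here, read from left to right, is a [2+2] cycloaddition of a ketene with an alkyne to a cyclobutenone. Partner A is `C[C:6](C)=[C:7]=O`, which bears C6 and C7, and partner B is `C[C:8]#[C:9]C#N`, which bears C8 and C9. Read off the drawing, C6 carries two methyl groups and C7 carries the oxygen, while C8 carries a methyl group and C9 carries the cyano group. C6-C8 and C7-C9 are the new bonds. C6-C7 is drawn double on the left and single on the right, and C9-C8 is drawn triple on the left and double on the right. The product holds a four-membered ring.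

From these structures the forecaster reasoned that C7 would be highly electrophilic. It expected C9 to approach C7 and to carry the main interaction of the transition state. The forecaster argued that C6-C8 must form between two substituted carbons and that this bond would lag well behind. It expected C7-C9 to be fairly advanced at the saddle point, and it expected C6-C8 to be still long. The forecaster thought that the cyano group would weaken donation into C7 and that the two methyl groups would hinder the contact at C6, which would raise the barrier. It expected the loss of entropy in joining two molecules to add a further free-energy penalty. The forecaster concluded that the transition state would be central, since one bond would be largely formed and the other hardly begun.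

Each of these claims needs its own test, and the geometry comes before any energy. How long is each contact at the saddle point? The optimised structure has C7-C9 at 1.76 Å at the transition state. The forecast of 2.00 Å for C7-C9 came out 0.24 Å too long. For the other contact the same structure shows C6-C8 at 2.72 Å. The forecast of 2.55 Å for C6-C8 came out 0.17 Å too short. For comparison, the closed ring has C6-C8 at 1.54 Å at the product end of the path and C7-C9 at 1.50 Å.

Two lengths give a shape, but they leave a question open. What has to be known next is how far each bond has travelled, and that takes a second measure. Charges are IAO charges and bond orders are Wiberg bond orders in the IAO basis, at B3LYP-D3(BJ)/def2-SVP. The saddle point carries C7-C9 with a bond order of 0.53 at the transition state and C6-C8 with a bond order of 0.19. And the bonds already present between the reacting carbons? Here the structure has C6-C7 with a bond order of 1.41 and C9-C8 with a bond order of 2.11. Set against the end of the path, C7-C9 has covered 53% of the way to its product bond order, and C6-C8 has covered 20% of the way to its product bond order. On average the two forming bonds stand at 37% of their change in bond order.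

Where on the path does that place the saddle point? The blind forecast that the transition state would be central does not hold: the transition state is early. How even is the progress of the two new bonds? The calculation assigns a synchronicity of 0.54 at the transition state. Is anything hiding between the ends of the path, such as a resting point? The path has a single stage.

Then there is the question of electrons. Where do the frontier orbitals stand in the two separate molecules? Partner A has the HOMO of partner A at -5.9 eV at B3LYP-D3(BJ)/def2-SVP and the LUMO of partner A at -0.8 eV at B3LYP-D3(BJ)/def2-SVP. Partner B has the HOMO of partner B at -8.0 eV at B3LYP-D3(BJ)/def2-SVP and the LUMO of partner B at -1.2 eV at B3LYP-D3(BJ)/def2-SVP. The gap from the HOMO of partner A to the LUMO of partner B at B3LYP-D3(BJ)/def2-SVP, 4.7 eV, is smaller than the gap from the HOMO of partner B to the LUMO of partner A at B3LYP-D3(BJ)/def2-SVP, 7.1 eV. Which way has charge actually moved at the saddle point? Partner A has taken up 0.13 e of charge at the transition state, and partner B has given up 0.13 e of charge at the transition state.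

Only now can the cost be asked about, and a cost needs a convention. Energies are given in free energy (harmonic, 1 M) at PBE0-D3(BJ)/def2-SVP//B3LYP-D3(BJ)/def2-SVP in the gas phase, unless something else is named, and a barrier is counted from the separated molecules. How does the electronic part of the climb divide between the partners? The 27.9 kcal/mol of electronic energy to distort partner A, the 8.9 kcal/mol of electronic energy to distort partner B and the electronic interaction energy of -10.4 kcal/mol between them add up to the barrier of 26.4 kcal/mol in electronic energy above the separated molecules at B3LYP-D3(BJ)/def2-SVP in the gas phase. What does the step deliver once it is over? The step as a whole comes to a reaction energy of -40.0 kcal/mol in free energy (harmonic, 1 M) between the separate, relaxed molecules of the two sides at PBE0-D3(BJ)/def2-SVP//B3LYP-D3(BJ)/def2-SVP in the gas phase. One figure remains to be checked, the free-energy climb itself. The calculation gives a barrier of 32.5 kcal/mol in free energy (harmonic, 1 M) above the separated molecules at PBE0-D3(BJ)/def2-SVP//B3LYP-D3(BJ)/def2-SVP in the gas phase. The blind forecast of 33.0 kcal/mol for the barrier in free energy (harmonic, 1 M) above the separated molecules at PBE0-D3(BJ)/def2-SVP//B3LYP-D3(BJ)/def2-SVP in the gas phase came out 0.5 kcal/mol too high, which counts as a hit. For steps of this kind the more reliable ωB97M-V/def2-TZVP puts the reaction energy about 11 kcal/mol higher than PBE0-D3(BJ)/def2-SVP does, which would make it about -29 kcal/mol in free energy for this step. ωB97M-V/def2-TZVP also gives this step an electronic barrier of 31.7 kcal/mol, though it may overshoot there.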